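`CS[C:9](=[S:5])[O:1][C:8]1(C#N)CCCC[CH2:6]1`

Study notes, read from the drawing. C8 is a carbon of a six-membered ring. It carries the cyano group and O1, and H6 sits on its ring neighbour C6. O1 leads on to C9, which has S5 as a double-bonded sulfur and also bears a methylthio group. So the thiocarbonyl sulfur S5 and the hydrogen H6 are both part of the same reactant, linked through the chain of atoms S5, C9, O1, C8 and C6.

The step as drawn: `CS[C:9](=[S:5])[O:1][C:8]1(C#N)CCCC[CH2:6]1>>CS[C:9]([SH:5])=[O:1].N#C[C:8]1=[CH:6]CCCC1`

The step drawn here, read from left to right, is a Chugaev elimination.

Reading across the arrow, H6-C6 and C8-O1 break, and H6-S5 forms. C6-C8 rises to a double bond in the ring, which keeps the cyano group on C8. O1-C9 rises to a double bond and C9-S5 drops to a single bond. Two molecules leave: `CSC(=O)S` and `N#CC1=CCCCC1`. At the saddle point the reacting atoms form a ring of six atoms.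

The saddle point and the minima on both sides were optimised at B3LYP-D3(BJ)/def2-SVP, and every other level here is a single point on those structures. What does each of these other levels do to the barrier? How high is the barrier at each one? And what sign does the reaction energy carry at each?

For the energies, the setting, unless another is named: electronic energy, B3LYP-D3(BJ)/def2-SVP, the gas phase, with a barrier measured from the reactant at its lowest located minimum.

Start with the two single points that keep the functional of the geometry's level and change the basis set. From B3LYP-D3(BJ)/def2-SVP to B3LYP-D3(BJ)/6-31G(d)//B3LYP-D3(BJ)/def2-SVP the barrier, counted from the reactant at its lowest located minimum, moves by 0.3 kcal/mol: the two values count as about the same; both barriers are in electronic energy in the gas phase. Next, from B3LYP-D3(BJ)/def2-SVP to B3LYP-D3(BJ)/def2-TZVP//B3LYP-D3(BJ)/def2-SVP the barrier, counted from the reactant at its lowest located minimum, falls by 1.6 kcal/mol; both barriers are in electronic energy in the gas phase. The remaining level has another functional as well as another basis set. From B3LYP-D3(BJ)/def2-SVP to PBE0-D3(BJ)/def2-TZVP//B3LYP-D3(BJ)/def2-SVP the barrier, counted from the reactant at its lowest located minimum, rises by 2.5 kcal/mol; both barriers are in electronic energy in the gas phase.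

Now the barriers themselves, in the same order. The starting value is a barrier of 29.5 kcal/mol at B3LYP-D3(BJ)/def2-SVP in the gas phase, in electronic energy, above the reactant at its lowest located minimum. Next in line stands a barrier of 29.2 kcal/mol at B3LYP-D3(BJ)/6-31G(d)//B3LYP-D3(BJ)/def2-SVP in the gas phase, in electronic energy, above the reactant at its lowest located minimum. The calculation then gives a barrier of 27.9 kcal/mol at B3LYP-D3(BJ)/def2-TZVP//B3LYP-D3(BJ)/def2-SVP in the gas phase, in electronic energy, above the reactant at its lowest located minimum. The list of barriers closes with a barrier of 32.0 kcal/mol at PBE0-D3(BJ)/def2-TZVP//B3LYP-D3(BJ)/def2-SVP in the gas phase, in electronic energy, above the reactant at its lowest located minimum.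

That leaves the balance between the two sides of the arrow, in the same order again. It opens with a 4.0 kcal/mol reaction energy at B3LYP-D3(BJ)/def2-SVP in the gas phase, in electronic energy, between the separate, relaxed molecules of the two sides. Beside it stands a 6.0 kcal/mol reaction energy at B3LYP-D3(BJ)/6-31G(d)//B3LYP-D3(BJ)/def2-SVP in the gas phase, in electronic energy, between the separate, relaxed molecules of the two sides. Then comes a -2.1 kcal/mol reaction energy at B3LYP-D3(BJ)/def2-TZVP//B3LYP-D3(BJ)/def2-SVP in the gas phase, in electronic energy, between the separate, relaxed molecules of the two sides. The last entry in these notes is a 2.3 kcal/mol reaction energy at PBE0-D3(BJ)/def2-TZVP//B3LYP-D3(BJ)/def2-SVP in the gas phase, in electronic energy, between the separate, relaxed molecules of the two sides.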